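`[N-:6]=[N+:1]=[O:3].C/[CH:4]=[CH:5]/CC#N>>C[C@H:4]1[N:6]=[N:1][O:3][C@@H:5]1CC#N`

`[N-:6]=[N+:1]=[O:3].C/[CH:4]=[CH:5]/C1CCCC1>>C[C@H:4]1[N:6]=[N:1][O:3][C@@H:5]1C1CCCC1`

The two reactions drawn here belong to one class: read from left to right, each is a 1,3-dipolar cycloaddition of nitrous oxide to an alkene.

One swap separates the two drawings: the group on C5 is a cyanomethyl group in the cyanomethyl member and a cyclopentyl group in the cyclopentyl member. Cyanomethyl is a methylene carbon carrying a cyano group. Cyclopentyl is a saturated ring of five carbons, joined to C5 through one of those ring carbons. Everything else is shared. Nitrous oxide is an unbranched three-atom chain: N6 at one end with a formal minus charge, N1 in the middle with a formal plus charge, and O3 at the other end. The alkene is a trans internal one, with a double bond between C4 and C5 and a methyl group on C4.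

Two bonds form in both reactions: O3-C5 and N6-C4. O3-N1 drops to a single bond, and C5-C4 drops to a single bond. As drawn, no bond breaks. C5 is a reacting atom, and the changed group sits directly on it. Each product is a neutral five-membered ring of C4, N6, N1, O3 and C5. It has a double bond between N6 and N1, the methyl group on C4 and the varied group on C5, and both C4 and C5 are stereocentres.

Every barrier below is computed at B3LYP-D3(BJ)/def2-SVP in the gas phase; for either member a barrier is the height above the separated molecules; the geometries come from B3LYP-D3(BJ)/def2-SVP for both kinds of energy, the harmonic frequencies from the same level; at 1.0 kcal/mol or less a gap counts as too close to call; for the free energies every molecule counts as an ideal gas at 1 atm and 298.15 K; the free energy, unlike the electronic energy, counts that two separate molecules give up free motion to reach one saddle point.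

In electronic energy the calculation gives 24.8 kcal/mol for the cyanomethyl member and 22.3 kcal/mol for the cyclopentyl member, a gap of 2.5 kcal/mol with the cyclopentyl member as the lower.

In free energy one finds a barrier of 36.5 kcal/mol for the cyanomethyl member and of 35.5 kcal/mol for the cyclopentyl member; the gap, 1.0 kcal/mol, is too close to call.

The barriers move by +11.7 kcal/mol for the cyanomethyl member and by +13.2 kcal/mol for the cyclopentyl member between electronic energy and free energy: the gap (the cyclopentyl member's barrier less the cyanomethyl member's) goes from -2.5 kcal/mol to -1.0 kcal/mol and so moves by 1.5 kcal/mol.

Over 214 counted pairs, made of 201 reactions of this class, 12.1 kcal/mol is the median size of a barrier's move and 0.3 kcal/mol that of a gap's; eight of ten gaps move by 0.7 kcal/mol or less; of the 120 pairs whose gap is called in electronic energy, the order in free energy is the same in 103, the reverse in none and too close to call in 17; this pair is among those counted.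

Where a further pair of the class comes in, the gap in electronic energy carries over to free energy as it is, within 0.7 kcal/mol in eight cases of ten; a barrier by itself moves by 12.1 kcal/mol in the median, at least twice as far as a gap (0.3 kcal/mol); these numbers are on the change of the kind of energy alone, not on how true the harmonic treatment is.

For this pair the gap's move is 1.5 kcal/mol: beyond the 0.7 kcal/mol that covers eight cases of ten; the order of the two is called in electronic energy and too close to call in free energy.

How often such an estimate holds was counted on some computed cases of the class; for further cases it may hold less often.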